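Notes to self on a pair of ring openings. Start from the drawings: `C[C:5]1(C)[CH:2]=[C:8](c2cc(F)cc(F)c2)[CH:6]=[CH:3][S:4]1` and `C[C:5]1(C)[CH:2]=[C:8](Oc2ccccc2)[CH:6]=[CH:3][S:4]1`. Each is a six-membered ring with one sulfur in it. C5 is bonded to S4 and carries two methyl groups. The one change between the two molecules is the group on C8: a 3,5-difluorophenyl group in the first, a phenoxy group in the second. As a reaction, the first one reads `C[C:5]1(C)[CH:2]=[C:8](c2cc(F)cc(F)c2)[CH:6]=[CH:3][S:4]1>>C[C:5](C)=[CH:2]/[C:8](c1cc(F)cc(F)c1)=[CH:6]\[CH:3]=[S:4]`, and the second is drawn the same way. The bond that breaks is S4-C5, and the ring opens. Around the ring, S4-C3, C5-C2 and C8-C6 each rise to a double bond, while C2-C8 and C6-C3 each drop to a single bond. C8 is off the breaking bond, joined to C5 through C2.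

What should the group on C8 do? The forecaster pictured sulfur taking on negative character and C5 positive character as S4-C5 stretches. It reasoned that this positive character would spread through C2 onto C8, so whatever sits on C8 should speak directly to the barrier. The forecaster reasoned that the oxygen lone pairs of the phenoxy group should stabilise the transition state more than the closed reactant. The forecaster judged that the 3,5-difluorophenyl group would do little for the transition state. The forecaster expected the phenoxy member to have the lower barrier and named a size for the gap.

The level is ωB97M-V/def2-TZVP//B3LYP-D3(BJ)/def2-SVP in the gas phase and the energies are given in electronic energy, unless something else is named; a barrier is counted from the reactant at its lowest located minimum. The blind forecast that the phenoxy member would have the lower barrier holds: the barrier in electronic energy above the reactant at its lowest located minimum at ωB97M-V/def2-TZVP//B3LYP-D3(BJ)/def2-SVP in the gas phase for the 3,5-difluorophenyl member, 30.2 kcal/mol, is higher than that for the phenoxy member, 27.3 kcal/mol. As for the size of the gap, the blind forecast of 3.0 kcal/mol for the gap by which the phenoxy member would lie below the other, both barriers taken in electronic energy above the reactant at its lowest located minimum at ωB97M-V/def2-TZVP//B3LYP-D3(BJ)/def2-SVP in the gas phase, came out 0.1 kcal/mol too large, which counts as a hit. Going from one member to the other, the barrier in electronic energy above the reactant at its lowest located minimum at ωB97M-V/def2-TZVP//B3LYP-D3(BJ)/def2-SVP in the gas phase of the phenoxy member lies 2.9 kcal/mol below that of the 3,5-difluorophenyl member.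

Now the transition states, and S4-C5 is the bond to ask about. By bond order is meant the Wiberg bond order in the IAO basis, at B3LYP-D3(BJ)/def2-SVP. The share of its change in bond order that S4-C5 has made at the transition state of the 3,5-difluorophenyl member, 73%, and that at the transition state of the phenoxy member, 70%, are about the same. For the place on the path, the transition state is late in both members.

Where does the step end? The 3,5-difluorophenyl member comes to a reaction energy of 18.0 kcal/mol in electronic energy between the reactant and the product, each at its lowest located minimum at ωB97M-V/def2-TZVP//B3LYP-D3(BJ)/def2-SVP in the gas phase for the 3,5-difluorophenyl member. The phenoxy member comes to a reaction energy of 17.0 kcal/mol in electronic energy between the reactant and the product, each at its lowest located minimum at ωB97M-V/def2-TZVP//B3LYP-D3(BJ)/def2-SVP in the gas phase for the phenoxy member.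

Last, the two barriers once more, this time where the geometries were optimised: the barrier in electronic energy above the reactant at its lowest located minimum at B3LYP-D3(BJ)/def2-SVP in the gas phase for the phenoxy member, 19.0 kcal/mol, is lower than that for the 3,5-difluorophenyl member, 21.6 kcal/mol.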